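`C=[CH:4][N:8](N)[CH:3](O)[NH:1]C`

N1-C4, N8-C4 and C3-N1: those are the bonds to be made and broken in `C=[CH:4][N:8](N)[CH:3](O)[NH:1]C>>N/[N:8]=[CH:3]/O.C=[CH:4][NH:1]C`. A class here gathers steps in which the same bonds change; in this step a carbon-nitrogen bond forms, two carbon-nitrogen bonds break and a carbon-nitrogen single bond becomes a double bond; its fellow members are steps that start from one molecule, from a public data set, recomputed here. Membership goes by the changing bonds and by which of them share an atom, not by what else the molecule bears; the largest member has 10 non-hydrogen atoms.

What are you looking at? The reactant is one open-chain molecule, and you can read it outward from C3. C3 carries a hydrogen and a hydroxyl group, and it is bonded to two nitrogens, N1 and N8. N1 carries a hydrogen and a methyl group. N8 carries an amino group and the vinyl group, attached through C4. C4 bears one hydrogen and is double-bonded to a terminal methylene carbon.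

Which bond is made? N1-C4 forms. Which bonds are broken? N8-C4 breaks, and C3-N1 breaks. And the bond between C3 and N8? C3-N8 rises to a double bond. At the saddle point, the reacting atoms N1, C3, N8 and C4 form a ring of four atoms.

What do you have at the end? You have two molecules. In one, C3 bears the hydroxyl group and a hydrogen, and N8 bears the amino group. In the other, N1 bears the vinyl group, the methyl group and a hydrogen.

In this class one molecule passes through the saddle point; its barriers here are measured from the minimum at the reactant end of the path, at B3LYP-D3(BJ)/def2-SVP, on that level's own geometries and harmonic frequencies, the gas ideal at 1 atm, 298.15 K. From electronic to Gibbs free energy a barrier adds three changes: zero-point energy, thermal enthalpy, and entropy times minus the temperature. For this step the calculation gives 70.1 kcal/mol in electronic energy and 68.8 kcal/mol in free energy: its correction is -1.3 kcal/mol. -1.9 kcal/mol is the median correction over 156 of the class's steps, and -3.6 kcal/mol to -0.6 kcal/mol holds four in five of them; the step told here lies inside that range. With only the electronic barrier of a further step in hand: take off 1.9 kcal/mol, keep 1.7 kcal/mol as margin; at least four of five counted steps lay inside. The rule's answer for this step is 68.2 kcal/mol, the calculated barrier 68.8 kcal/mol; they part by 0.6 kcal/mol: inside the margin.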